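`C[C@@H:3]1[CH2:2][C:6](Br)=[N:9]1>>C/[CH:3]=[N:9]/[C:6](Br)=[CH2:2]`

`C[C@@H:3]1[CH2:2][C:6](c2c(F)c(F)c(F)c(F)c2F)=[N:9]1>>C/[CH:3]=[N:9]/[C:6](c1c(F)c(F)c(F)c(F)c1F)=[CH2:2]`

The pair shown is made of two reactions of a single class: from left to right as drawn, a four-electron ring opening of a 1-azetine each time.

The single change between the two structures is the group on C6: a bromine atom in the bromo member, a pentafluorophenyl group in the pentafluorophenyl member. That group is a six-membered carbon ring, joined to C6 through one ring carbon, with a fluorine on each of the other five. On the left-hand side of each reaction stands a four-membered ring made of C2, C3, N9 and C6. C3 is a stereocentre carrying the methyl group, C2 is a methylene carbon, and C6 is double-bonded to N9. On the right-hand side of each reaction stands an open chain, with the atoms in the order C2, C6, N9, C3. C2 is now a methylene end, and C3 carries the methyl group and one hydrogen, with the stereocentre gone. The bond changes are the same in both members. C2-C3 breaks and the ring is gone. C2-C6 rises to a double bond. N9-C3 rises to a double bond. C6-N9 drops to a single bond. No two atoms unbonded on the left-hand side are bonded on the right-hand side. On both sides the changed group stands directly on C6, an atom whose bonds change, and C6 is bonded to C2, an atom of the broken bond.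

Reactants and products keep the structures optimised at B3LYP-D3(BJ)/def2-SVP, at whichever level their energy is computed; the four reaction energies are electronic energies, computed for the gas phase; two reaction energies within 1.0 kcal/mol of each other are too close to call; otherwise the more negative one is named as the lower; both reaction energies are defined alike: the difference between the reactant and the product, each at its lowest located minimum, with the left-hand side subtracted.

The bromo member has a reaction energy of -5.0 kcal/mol at M06-2X/def2-TZVP, the pentafluorophenyl member one of -3.6 kcal/mol: a difference of 1.4 kcal/mol, and the bromo member lies lower.

At ωB97M-V/def2-TZVP the bromo member shows a reaction energy of -3.1 kcal/mol, the pentafluorophenyl member one of -2.2 kcal/mol: too close to call, the difference being 0.9 kcal/mol.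

Subtracting the bromo member's reaction energy from the pentafluorophenyl member's gives the energy of a formal exchange: the pentafluorophenyl member's reaction forwards, the bromo member's backwards.

From M06-2X/def2-TZVP to ωB97M-V/def2-TZVP, +1.9 kcal/mol is the shift of the bromo member's reaction energy and +1.4 kcal/mol that of the pentafluorophenyl member's; the difference was +1.4 kcal/mol and becomes +0.9 kcal/mol: a change of 0.5 kcal/mol.

From 336 reactions of this class 399 pairs were formed and counted: 0.2 kcal/mol is the median size of a difference's change, 2.1 kcal/mol that of a reaction energy's shift; in eight pairs out of ten the change is 0.6 kcal/mol or less; for the 296 pairs that can be ranked at M06-2X/def2-TZVP, the ranking at ωB97M-V/def2-TZVP is the same in 273, reversed in none and too close to call in 23; this pair was itself counted.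

Given a further pair from this class, take the difference as it stands at M06-2X/def2-TZVP and use that value at ωB97M-V/def2-TZVP: eight pairs out of ten stay within 0.6 kcal/mol; in 273 of the 296 ranked pairs the lower member stays the same; for a single reaction energy the median shift is 2.1 kcal/mol, two times the difference's 0.2 kcal/mol or more; what is measured is the change of level, not the error of either level.

For this pair the rule is off by 0.5 kcal/mol, a miss within the 0.6 kcal/mol that covers eight pairs in ten; the bromo member lies lower at M06-2X/def2-TZVP, while at ωB97M-V/def2-TZVP no lower member can be named.

How often such an estimate holds was counted on some computed cases of the class; for further cases it may hold less often.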